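What happens in this step, atom by atom, and what margin do I keep when I carry its numbers to a further step of the same class?

Begin with the groups on the reacting atoms, and read them off the drawing: `C=C[N:4]=[N+:8]=[N-:6].FC(F)[C:1]#[CH:3]>>C=C[n:4]1[n:8][n:6][cH:3][c:1]1C(F)F`. As drawn, from left to right, this step is a 1,3-dipolar cycloaddition of an azide to an alkyne.

The azide, `C=C[N:4]=[N+:8]=[N-:6]`, is a chain of three nitrogens. N4 carries a vinyl group and is joined to the central N8, which bears a formal positive charge, while the other end, N6, bears a formal negative charge and has no substituent. The alkyne, `[CH:3]#[C:1]C(F)F`, has its triple bond between C1 and C3. C1 carries a difluoromethyl group, and C3 carries a hydrogen.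

The product, `C=C[n:4]1[n:8][n:6][cH:3][c:1]1C(F)F`, is one molecule, a triazole: a five-membered ring of three nitrogens and two carbons. Two bonds are new on this side, N4-C1 and N6-C3. N4-C1 places the nitrogen with the vinyl group next to the carbon with the difluoromethyl group, and N6-C3 joins the unsubstituted nitrogen end to the carbon with the hydrogen. No pair of bonded atoms comes apart. The formal charges of the azide are gone from the product, and the triple bond between C1 and C3 is gone too, its two carbons now neighbours in the ring.

Each reaction energy is taken between the separate, relaxed molecules of the two sides; the two levels differ in how the energy is computed, not in the structures: the geometries are those of B3LYP-D3(BJ)/def2-SVP; the energies are electronic, in the gas phase. At B3LYP/def2-SVP this step's reaction energy is -69.8 kcal/mol; at B3LYP-D3(BJ)/def2-SVP it is -75.2 kcal/mol, a shift of -5.4 kcal/mol. In this class, with 427 steps counted, the median shift is -6.7 kcal/mol and eight of ten fall between -8.2 kcal/mol and -5.3 kcal/mol; this step is among those counted and lies inside that span. For a further step in this class, the estimate of the reaction energy at B3LYP-D3(BJ)/def2-SVP is the value at B3LYP/def2-SVP less 6.7 kcal/mol, give or take 1.5 kcal/mol, that span's farthest reach from its median; it is the shift's spread that the margin measures: how near either level comes to the true value is another matter. This step by the rule: -69.8 kcal/mol less 6.7 kcal/mol comes to -76.5 kcal/mol; the calculation at B3LYP-D3(BJ)/def2-SVP has -75.2 kcal/mol; the two values lie 1.3 kcal/mol apart, inside the margin.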